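The bonds to be made in `N#Cc1cccc([C:4]#[N+:5][O-:2])c1.C1[CH:1]=[CH:3]1>>N#Cc1cccc([C:4]2=[N:5][O:2][C@H:3]3C[C@@H:1]23)c1` are C4-C1 and O2-C3, and none breaks outright as drawn: C4-N5 drops to a double bond, and C1-C3 drops to a single bond. Consider the left-hand partner. It is an aryl ring with two substituents in a meta relation: a cyano group and the chain of C4, N5 and O2. C4 is bonded to the ring and triple-bonded to N5, N5 carries a formal positive charge, and O2 carries a formal negative charge. The cyano group has a carbon-nitrogen triple bond of its own, and that triple bond stands unchanged in the product. The other partner, `[CH:3]1=[CH:1]C1`, is cyclopropene: a three-membered ring of C1, C3 and one methylene carbon, with C1 and C3 joined by the double bond. The chain offers two ends, C4 and O2, and the double bond offers two ends, C1 and C3. These two alkene carbons are alike as drawn, each with one hydrogen, so either pairing gives the same connectivity. In the product, C4, N5, O2, C3 and C1 make up a five-membered ring. N5 is doubly bonded to C4 and singly bonded to O2, and the formal charges are gone. C4 still bears the aryl ring. The three-membered ring stays: C1 and C3 are shared by both rings, the methylene carbon remains bonded to each, and both are now stereocentres. Both new bonds form in the same step, and at the saddle point the reacting atoms form a ring of five atoms. How high is that saddle point? Energies are electronic, at B3LYP-D3(BJ)/def2-SVP; the barrier is counted from the complex of the two partners; each number in a solvent rests on single points at the gas-phase geometries and is set against the gas phase; 0.5 kcal/mol or less counts as about the same. For this cycloaddition the calculation finds a barrier of 10.2 kcal/mol in the gas phase. The conductor-like model raises the barrier by 0.5 kcal/mol in acetonitrile and raises it by 0.3 kcal/mol in toluene: both count as about the same as in the gas phase. SMD raises the barrier by 0.7 kcal/mol in acetonitrile and raises it by 0.7 kcal/mol in toluene. Which of the two continuum models is used, the conductor-like one or SMD, moves the barrier by no more than 0.5 kcal/mol for either solvent. Charges are IAO charges. The labelled atoms are C4, N5 and O2 of the chain on the aryl ring and the alkene carbons C1 and C3 of cyclopropene; at them C4-C1 and O2-C3 form, C4-N5 drops to a double bond, C1-C3 drops to a single bond, and N5-O2 is drawn single on both sides. Signs aside, the labelled atoms bear 0.12 e less charge at the transition state than at the reactant end of the path. Of every 100 steps computed alike whose labelled atoms bear over 0.10 e less charge, signs aside, at the transition state, acetonitrile in the conductor-like model lowers the barrier in 31, leaves it about the same in 37 and raises it in 32: this step is one of the 37 with about the same barrier; in SMD acetonitrile raises this step's barrier.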